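Faced with `N([C@H]1CC[C@H]([N:7]([C@@H]2C[C@H]2/C(C)=C/c2ccccc2)CCC[CH2:2][Br:1])CC1)CCO>>OCCN[C@H]1CC[C@H]([N+:7]2([CH2:2]CCC2)[C@@H]2C[C@H]2/C(C)=C/c2ccccc2)CC1.[Br-:1]`, the forecaster thought at once of charge. The change drawn is a displacement of bromide by an amine of the same chain, which closes a ring. The reactant as drawn is neutral, and the products are a cation and a bromide anion. The cation carries a five-membered ring. What has to be known here? Three things: how high the barrier stands, and how long each of the two changing bonds is at the saddle point.

Take the barrier. The forecaster reasoned that charge must separate in the gas phase with nothing to stabilise it. That separation should make the step hard. What might ease it? The forecaster thought bromide a good leaving group. A primary carbon should be open to attack, and an electron-rich amine should be a willing nucleophile. The tether should hold that nucleophile near its target. What might resist? The forecaster argued that the cyclopropyl and cyclohexyl groups would hamper the lone pair on the nitrogen. The short tether should also keep the approach from being fully linear. The forecaster concluded that the easing factors would not remove the cost of separating charge, and it named one figure for the barrier.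

And the lengths? The forecaster pictured a late transition state with ion-pair character. It reasoned that the breaking bond should be strongly stretched. The forming bond should be fairly short, though it should remain longer than in the product.

What can test all this? OrbMol v2 (a neural network potential) produced the energies and structures. Energies are gas-phase free energy (Grimme's treatment of low modes, 1 atm and 298 K), measured from the reactant-side minimum.

How high is the step, then? The ring closure faces a 28.1 kcal/mol barrier. The blind guess of 25.0 kcal/mol for the barrier lies 3.1 kcal/mol under the calculated value. What lies beyond the saddle point? Next comes a 9.4 kcal/mol reaction energy between the minima at either end, the products lying together as an ion pair. The path was traced from one starting conformer.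

Lengths alone need a yardstick, and a second measure helps. GFN2-xTB supplied the bond orders, of Wiberg's kind. What yardstick does N7-C2 have? The calculation supplies an N7-C2 distance of 1.52 Å at the path's product end. The saddle point itself shows N7-C2 with a bond order of 0.35 in the transition state and an N7-C2 distance of 2.01 Å at the transition state. The guess of 2.05 Å for N7-C2 is 0.04 Å longer than the calculated value.

Now the bond that breaks. Its yardstick is a C2-Br1 distance of 1.95 Å at the reactant end. The computed saddle point has C2-Br1 with a bond order of 0.54 in the transition state and a C2-Br1 distance of 2.51 Å in the transition state. The guess of 2.50 Å for C2-Br1 is 0.01 Å shorter than the calculated value. The potential aims to copy ωB97M-V/def2-TZVPD. The reaction energy is uphill only because nothing solvates the ions in the gas phase: in a polar solvent such a ring closure runs downhill, to the ammonium salt.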